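`C[C:6](=[O:5])[C@@:8](C1CCC1)([O-:2])[CH:7]1CCC1`

I start with what is drawn. C6 is a carbonyl carbon with O5 on it and a methyl group beside it. Next to it stands C8, which bears the oxide oxygen O2 and two cyclobutyl groups. Each cyclobutyl ring has four carbons. C7 is the ring carbon of one of those two groups, the carbon that joins its ring to C8. The whole molecule carries one negative charge, and as drawn it sits on O2.

I write the step down: `C[C:6](=[O:5])[C@@:8](C1CCC1)([O-:2])[CH:7]1CCC1>>C[C@@:6]([O-:5])([C:8](C1CCC1)=[O:2])[CH:7]1CCC1`.

Now I compare the two sides. C8-C7 breaks. C7-C6 forms. C6-O5 drops to a single bond. O2-C8 rises to a double bond. On the right the charge sits on O5, and C8 is a ketone carbon with one cyclobutyl group left on it.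

As drawn, from left to right, this step is an alpha-ketol rearrangement of an alkoxide, a carbon group passing from the carbinol carbon to the carbonyl carbon.

What should this cost? From the structures alone one would expect the oxide on C8 to push electron density into C8-C7. The forecaster pictured C7 bridging C6 and C8 at the saddle point. The forecaster reasoned that the push from the alkoxide would be strong. The forecaster thought that the bridging carbon could delocalize some positive character into its ring. The forecaster judged that the compact ring would hinder the bridged geometry only slightly. The polar medium was expected to stabilise the localized alkoxide somewhat more than the delocalized transition state. That should keep the barrier from being very low.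

The two sides of the step would be very similar in bonding. The forecaster argued that a ketone with a more substituted alpha carbon should be slightly more stable. The forecaster thought that moving one cyclobutyl group off the alkoxide carbon would help as well. The product was expected to lie below the reactant.

Now I need an energy. What follows is electronic energy at ωB97M-V/def2-TZVP on geometries from B3LYP-D3(BJ)/ma-def2-SVP (with p functions on hydrogen) in a conductor-like polarizable continuum model of water wherever nothing else is named, with each barrier counted from the reactant at its lowest located minimum; the geometries were optimised in that medium too.

The calculation finds a barrier in electronic energy above the reactant at its lowest located minimum at ωB97M-V/def2-TZVP//B3LYP-D3(BJ)/ma-def2-SVP (with p functions on hydrogen) in a conductor-like polarizable continuum model of water that comes to 24.6 kcal/mol for this step.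

The blind forecast of 18.0 kcal/mol for the barrier in electronic energy above the reactant at its lowest located minimum at ωB97M-V/def2-TZVP//B3LYP-D3(BJ)/ma-def2-SVP (with p functions on hydrogen) in a conductor-like polarizable continuum model of water lies 6.6 kcal/mol under the calculated value.

I stay with this saddle point and take the kinds of energy one at a time. Zero-point energy is my next stop, and here the step carries a barrier in electronic energy with zero-point energy above the reactant at its lowest located minimum at ωB97M-V/def2-TZVP//B3LYP-D3(BJ)/ma-def2-SVP (with p functions on hydrogen) in a conductor-like polarizable continuum model of water that comes to 23.6 kcal/mol. Enthalpy comes next, with a barrier in enthalpy above the reactant at its lowest located minimum at ωB97M-V/def2-TZVP//B3LYP-D3(BJ)/ma-def2-SVP (with p functions on hydrogen) in a conductor-like polarizable continuum model of water that comes to 23.4 kcal/mol. Free energy brings me to a barrier in free energy (harmonic, 1 atm) above the reactant at its lowest located minimum at ωB97M-V/def2-TZVP//B3LYP-D3(BJ)/ma-def2-SVP (with p functions on hydrogen) in a conductor-like polarizable continuum model of water that comes to 23.8 kcal/mol. For the treatment of the low modes I take a barrier in free energy (low modes after Grimme, 1 atm) above the reactant at its lowest located minimum at ωB97M-V/def2-TZVP//B3LYP-D3(BJ)/ma-def2-SVP (with p functions on hydrogen) in a conductor-like polarizable continuum model of water that comes to 23.8 kcal/mol.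

A standard state is the reference concentration or pressure assigned to every dissolved species when its free energy is quoted. Changing that reference, I arrive at a barrier in free energy (harmonic, 1 M) above the reactant at its lowest located minimum at ωB97M-V/def2-TZVP//B3LYP-D3(BJ)/ma-def2-SVP (with p functions on hydrogen) in a conductor-like polarizable continuum model of water that comes to 23.8 kcal/mol. With the low modes and the reference both treated that way, I land on a barrier in free energy (low modes after Grimme, 1 M) above the reactant at its lowest located minimum at ωB97M-V/def2-TZVP//B3LYP-D3(BJ)/ma-def2-SVP (with p functions on hydrogen) in a conductor-like polarizable continuum model of water that comes to 23.8 kcal/mol.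

Back to electronic energy for the starting point. This step has one molecule on each side, with no partner to separate from. The path has its own starting point, and from there I have a barrier in electronic energy above the minimum at the reactant end of the path at ωB97M-V/def2-TZVP//B3LYP-D3(BJ)/ma-def2-SVP (with p functions on hydrogen) in a conductor-like polarizable continuum model of water that comes to 24.6 kcal/mol.

Where does the step lead? I note a reaction energy of -0.7 kcal/mol in electronic energy between the minima at the two ends of the path at B3LYP-D3(BJ)/ma-def2-SVP (with p functions on hydrogen) in a conductor-like polarizable continuum model of water. I find a reaction energy of 1.3 kcal/mol in electronic energy between the minima at the two ends of the path at ωB97M-V/def2-TZVP//B3LYP-D3(BJ)/ma-def2-SVP (with p functions on hydrogen) in a conductor-like polarizable continuum model of water. I take a reaction energy of 0.4 kcal/mol in electronic energy between the separate, relaxed molecules of the two sides at ωB97M-V/def2-TZVP//B3LYP-D3(BJ)/ma-def2-SVP (with p functions on hydrogen) in a conductor-like polarizable continuum model of water.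

The blind forecast of -3.0 kcal/mol for the reaction energy in electronic energy between the separate, relaxed molecules of the two sides at ωB97M-V/def2-TZVP//B3LYP-D3(BJ)/ma-def2-SVP (with p functions on hydrogen) in a conductor-like polarizable continuum model of water lies 3.4 kcal/mol under the calculated value.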